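We start with the ring of atoms in which the bonds change, and we put the step on the board to read it off: `CC(C)[N:3]=[N+:2]=[N-:8].C/[CH:7]=[CH:4]/OC(F)(F)F>>CC(C)[N:3]1[N:2]=[N:8][C@@H:7](C)[C@@H:4]1OC(F)(F)F`. Walk round the labels: N3 carries the isopropyl group, N2 stands in the middle of the azide chain, N8 is its terminal nitrogen, C7 carries the methyl group and C4 carries the oxygen of the trifluoromethoxy group. At the saddle point these five reacting atoms form a ring. The step drawn here, read from left to right, is a 1,3-dipolar cycloaddition of an azide to an alkene. From the drawing, N3-C4 and N8-C7 are the new bonds, while C4-C7 drops to a single bond and N3-N2 drops to a single bond. The product carries a five-membered ring.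

Now the energy of the saddle point. We optimise the saddle point and the minima on both sides at B3LYP-D3(BJ)/def2-SVP, and every other level on our board is a single point on those structures. What does a change of level do to the barrier of this one saddle point? How high is the barrier at each level? And where does the product lie at each level? The setting, unless another is named: electronic energy, B3LYP-D3(BJ)/def2-SVP, the gas phase, with a barrier measured from the separated molecules.

We take first the level that changes the basis set alone. The calculation finds that in electronic energy in the gas phase, the change from B3LYP-D3(BJ)/def2-SVP to B3LYP-D3(BJ)/6-31G(d)//B3LYP-D3(BJ)/def2-SVP lowers the barrier, counted from the separated molecules, by 1.3 kcal/mol. Then comes the level that changes functional and basis set alike. As computed, in electronic energy in the gas phase, the change from B3LYP-D3(BJ)/def2-SVP to M06-2X/6-311+G(d,p)//B3LYP-D3(BJ)/def2-SVP raises the barrier, counted from the separated molecules, by 5.4 kcal/mol.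

With the shifts on the board, we write down the barriers themselves, starting from the level of the optimisation. In the calculation, one set of structures, the saddle point and the minima on both sides as optimised at B3LYP-D3(BJ)/def2-SVP, gives a barrier in electronic energy above the separated molecules in the gas phase of 15.0 kcal/mol at B3LYP-D3(BJ)/def2-SVP, 13.7 kcal/mol at B3LYP-D3(BJ)/6-31G(d) and 20.4 kcal/mol at M06-2X/6-311+G(d,p).

Now the product, taken in the same order of levels. For the ring `CC(C)N1N=N[C@@H](C)[C@@H]1OC(F)(F)F`, the calculation has a reaction energy of -32.6 kcal/mol at B3LYP-D3(BJ)/def2-SVP in the gas phase, in electronic energy, between the separate, relaxed molecules of the two sides. The next entry on our board is a reaction energy of -34.0 kcal/mol at B3LYP-D3(BJ)/6-31G(d)//B3LYP-D3(BJ)/def2-SVP in the gas phase, in electronic energy, between the separate, relaxed molecules of the two sides. The last entry is a reaction energy of -35.9 kcal/mol at M06-2X/6-311+G(d,p)//B3LYP-D3(BJ)/def2-SVP in the gas phase, in electronic energy, between the separate, relaxed molecules of the two sides.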